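Carbon monoxide, a hydride and a pincer ligand sit next to the metal in this step, where a ruthenium complex meets an epoxy ketone: `CN(C)C(=O)[C@H]1O[C@H]1[C:3](c1ccccc1)=[O:4].[RuH2:1]<-1<-2(<-[C-]#[O+])<-[P](CC[NH:5]2CC[P]1(c1ccccc1)c1ccccc1)(c1ccccc1)c1ccccc1>>CN(C)C(=O)[C@H]1O[C@H]1[C@@H:3](c1ccccc1)[O-:4].[RuH+:1]<-1<-2(<-[P](c3ccccc3)(c3ccccc3)CC[NH:5]2CC[P]1(c1ccccc1)c1ccccc1)<-[C-]#[O+]`. At the start Ru1 bears carbon monoxide and an amine pincer with two diphenylphosphino arms. Each diphenylphosphino arm reaches the amine nitrogen N5 through an ethylene link, and each link closes a chelate ring with Ru1. Two hydrides sit on Ru1, one of them H1, while N5 bears H5. At the start the two molecules form one complex. Both energies and geometries are those of OrbMol v2, a neural network potential. In the ketone, C3 carries O4 and a phenyl group and is bonded to an epoxide ring that bears a dimethylamide group. The drawing shows a hydride transfer from ruthenium to a carbonyl carbon, which gives an ion pair. In the drawing C3-H1 forms, and Ru1-H1 breaks. In the drawn end, C3 is a stereocentre with an alkoxide oxygen O4, and the ruthenium fragment carries the positive charge.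

The drawing leaves several questions open. How far has H1 travelled at the top of the barrier? Does H1 part from Ru1 entirely in the final form? Does H5 stay on N5 or pass to O4, and do the two ions separate? What does the passage cost in energy?

No bond lengths are given for the start and the end, as too few were checked. The moving hydride lies between metal and carbon at the saddle point. C3-H1 measures 1.67 Å at the top of the barrier, and at the top of the barrier Ru1-H1 comes to 1.76 Å. The angle Ru1-H1-C3 measures 147° at the top of the barrier. The amine hydrogen meanwhile reaches toward the ketone oxygen. At the top of the barrier O4···H5 stands at 1.89 Å, and at the top of the barrier N5-H5 reads 1.03 Å. The angle N5-H5-O4 measures 151° at the top of the barrier. At the top of the barrier O4-C3 is 1.24 Å, and at the top of the barrier Ru1-N5 measures 2.18 Å. It is not drawn, but at the end H1 is still held by Ru1 as well. At the end H5 is still on N5 and holds O4, and the two ions lie together as a pair.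

OrbMol v2 was fitted to ωB97M-V/def2-TZVPD, and a small network taught at this level on like steps corrected its electronic energies. Zero-point energy is not part of the electronic energies, and a hydrogen moves in this step. The measure is gas-phase electronic energy, from the starting form. The hydride transfer requires a climb of 3.2 kcal/mol to the saddle point. A single arrangement and conformer of the partners was followed, and a lower one is not ruled out. The end lies 2.8 kcal/mol below the start, and the ion pair faces a barrier that comes to 6.0 kcal/mol for the way back.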